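`C=C/[C:9](C)=[N:5]\[CH:1](N)[OH:4]`

Ring of four atoms at the saddle point, made of the reacting atoms C9, N5, C1 and O4, and the step that runs through it: `C=C/[C:9](C)=[N:5]\[CH:1](N)[OH:4]>>C=C[C:9](C)(/[N:5]=[CH:1]/N)[OH:4]`. A class here gathers steps in which the same bonds change; in this step a carbon-oxygen bond forms, a carbon-oxygen bond breaks, a carbon-nitrogen single bond becomes a double bond and a carbon-nitrogen double bond becomes a single bond; its fellow members are steps that start from one molecule, from a public data set, recomputed here. For the class it counts which bonds change and which of them share an atom, nothing else in the molecule; no member has more than 9 non-hydrogen atoms. Start with the reactant, an open-chain imine. C9 is the imine carbon: it carries a vinyl group and a methyl group and is double-bonded to N5. N5 bears no hydrogen and links C9 to C1. C1 is a saturated carbon with one hydrogen, an amino group and a hydroxyl group, whose oxygen is O4. Note for later: C9 and O4 share no bond in the reactant, and the other three edges of the ring are all drawn bonds there. Now the changes. C9-O4 forms and C1-O4 breaks, so the hydroxyl group is on C9 in the product. C9-N5 drops to a single bond and C1-N5 rises to a double bond. New in the product: C9 is a hemiaminal carbon, bearing hydroxyl, vinyl, methyl and N5, and C1 is the carbon of an amidine unit, bearing one hydrogen and the amino group and double-bonded to N5. The two barriers are taken from the minimum at the reactant end of the path; one level serves throughout, B3LYP-D3(BJ)/def2-SVP in the gas phase, for geometries and harmonic frequencies too; in this class one molecule passes through the saddle point. A barrier with zero-point energy is the electronic barrier plus the change in the energy that vibrations retain at absolute zero. This step has an electronic barrier of 46.5 kcal/mol; with zero-point energy it stands at 44.2 kcal/mol: a correction of -2.3 kcal/mol. -2.2 kcal/mol is the median correction over 66 of the class's steps, and -2.8 kcal/mol to -1.3 kcal/mol holds four in five of them; the step told here lies inside that range. A margin of 0.9 kcal/mol around the electronic barrier less 2.2 kcal/mol took in at least four in five of these steps: keep it for a further step. The rule's answer for this step is 44.3 kcal/mol, the calculated barrier 44.2 kcal/mol; they part by 0.1 kcal/mol: inside the margin.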